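The reaction as drawn is `C=C/[CH:9]=[N+:5](/C)[O-:7].CN(C)[C:4]#[C:8]C>>C=C[C@@H:9]1[N:5](C)[O:7][C:4](N(C)C)=[C:8]1C`. In the left-hand molecule, C9 carries a vinyl group and a hydrogen and is double-bonded to N5. N5 bears a methyl group and the formally negative oxygen O7. In the second molecule, C4 and C8 are joined by a triple bond, with a dimethylamino group on C4 and a methyl group on C8. The product is a ring of five atoms. C9-C8 and O7-C4 form, C9-N5 drops to a single bond, and C8-C4 drops to a double bond.

As drawn, from left to right, this step is a 1,3-dipolar cycloaddition of a nitrone to an alkyne.

The forecaster reasoned that the dimethylamino group would push electron density onto C8. It reasoned that C8 would pair with the electrophilic C9 and that O7 would close onto C4. The forecaster expected charge transfer from the alkyne to the nitrone to stabilize the transition state, so the barrier should be low. The forecaster thought that the vinyl group on C9 would lower the accepting orbital of the nitrone and help in the same way. For the reaction energy, the forecaster argued that two sigma bonds would replace two pi bonds. It reasoned that an alkyne pi bond would be a weak one to sacrifice, so the step should be strongly downhill. It expected the lost conjugation between the vinyl group and the nitrone to count against that.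

The height of the climb needs a convention before it can be stated. The level is ωB97M-V/def2-TZVP//B3LYP-D3(BJ)/def2-SVP in the gas phase, the energies are given in electronic energy and a barrier is counted from the complex of the two partners, unless something else is named. For this step the calculation finds a 20.2 kcal/mol barrier at ωB97M-V/def2-TZVP//B3LYP-D3(BJ)/def2-SVP in the gas phase, in electronic energy, above the complex of the two partners. The blind forecast of 10.0 kcal/mol for the barrier in electronic energy above the complex of the two partners at ωB97M-V/def2-TZVP//B3LYP-D3(BJ)/def2-SVP in the gas phase was 10.2 kcal/mol too low.

One saddle point can be quoted as several numbers, all of them correct, and the kind of energy decides which one is meant. Zero-point energy is the first term to bring in. With it the saddle point stands at a 20.3 kcal/mol barrier at ωB97M-V/def2-TZVP//B3LYP-D3(BJ)/def2-SVP in the gas phase, in electronic energy with zero-point energy, above the complex of the two partners. The enthalpy of activation is the enthalpy difference between the saddle point and the starting complex, which is the electronic energy difference plus the zero-point and thermal terms. In enthalpy the calculation has a 19.1 kcal/mol barrier at ωB97M-V/def2-TZVP//B3LYP-D3(BJ)/def2-SVP in the gas phase, in enthalpy, above the complex of the two partners. The harmonic treatment of free energy gives a 24.1 kcal/mol barrier at ωB97M-V/def2-TZVP//B3LYP-D3(BJ)/def2-SVP in the gas phase, in free energy (harmonic, 1 atm), above the complex of the two partners. Treating the low modes after Grimme gives a 22.3 kcal/mol barrier at ωB97M-V/def2-TZVP//B3LYP-D3(BJ)/def2-SVP in the gas phase, in free energy (low modes after Grimme, 1 atm), above the complex of the two partners. Changing the standard state gives a 24.1 kcal/mol barrier at ωB97M-V/def2-TZVP//B3LYP-D3(BJ)/def2-SVP in the gas phase, in free energy (harmonic, 1 M), above the complex of the two partners for the harmonic treatment and a 22.3 kcal/mol barrier at ωB97M-V/def2-TZVP//B3LYP-D3(BJ)/def2-SVP in the gas phase, in free energy (low modes after Grimme, 1 M), above the complex of the two partners for the treatment of the low modes.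

There remains the question of where the step leads. The calculation records a -42.0 kcal/mol reaction energy at ωB97M-V/def2-TZVP//B3LYP-D3(BJ)/def2-SVP in the gas phase, in electronic energy, between the minima at the two ends of the path. On the energy of the whole step, the blind forecast of -35.0 kcal/mol for the reaction energy in electronic energy between the minima at the two ends of the path at ωB97M-V/def2-TZVP//B3LYP-D3(BJ)/def2-SVP in the gas phase was 7.0 kcal/mol too high. The geometry method yields a -34.5 kcal/mol reaction energy at B3LYP-D3(BJ)/def2-SVP in the gas phase, in electronic energy, between the minima at the two ends of the path.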